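`CC[C:8]#[N+:4][O-:3].C[C:5]#[CH:7]>>CC[c:8]1[n:4][o:3][c:5](C)[cH:7]1`

`CC[C:8]#[N+:4][O-:3].COB(OC)[C:5]#[CH:7]>>CC[c:8]1[n:4][o:3][c:5](B(OC)OC)[cH:7]1`

Read from left to right, both reactions drawn here are of one class: each is a 1,3-dipolar cycloaddition of a nitrile oxide to an alkyne.

The single change between the two structures sits on the alkyne: the methyl member has a methyl group on C5, and the dimethoxyboryl member has a dimethoxyboryl group there, a boron atom carrying two methoxy groups and bonded to C5 through boron. C5 gains a bond in the reaction, so the changed group stands directly on a reacting atom. Everything else in the drawings is common to the two members. The nitrile oxide is the same molecule in both: an ethyl group on C8, C8 triple-bonded to N4, which carries the formal positive charge, and N4 bonded to O3, which carries the formal negative charge. In each alkyne, C5 is triple-bonded to C7, and C7 is the terminal carbon with one hydrogen. Two new bonds form, C8-C7 and O3-C5. No bond breaks as drawn: C8-N4, C7-C5 and N4-O3 all stay in the new ring. Each product is an isoxazole, a ring of five atoms made up of O3, N4, C8, C7 and C5. The ethyl group stays on C8, C7 keeps its hydrogen, and C5 bears the methyl group in one product and the dimethoxyboryl group in the other.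

Electronic energy and the gas phase apply to every barrier here; either member's barrier starts from the separated molecules; the geometries come from B3LYP-D3(BJ)/def2-SVP for both levels; at 1.0 kcal/mol or less a gap counts as too close to call.

The methyl member comes to a barrier of 10.7 kcal/mol at B3LYP-D3(BJ)/def2-SVP, the dimethoxyboryl member to one of 5.9 kcal/mol; the gap is 4.8 kcal/mol, and the lower barrier is the dimethoxyboryl member's.

At B3LYP-D3(BJ)/def2-TZVP the calculation gives 12.9 kcal/mol for the methyl member and 9.1 kcal/mol for the dimethoxyboryl member, a gap of 3.8 kcal/mol with the dimethoxyboryl member as the lower.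

The methyl member's barrier moves by +2.2 kcal/mol from B3LYP-D3(BJ)/def2-SVP to B3LYP-D3(BJ)/def2-TZVP, the dimethoxyboryl member's by +3.2 kcal/mol; the gap, the dimethoxyboryl member's barrier less the methyl member's, goes from -4.8 kcal/mol to -3.8 kcal/mol: a move of 1.0 kcal/mol.

Across 182 counted pairs of 139 reactions in this class, a single barrier moves by a median of 2.6 kcal/mol, the gap of a pair by a median of 0.3 kcal/mol, signs left aside; eight of ten gaps stay within 0.8 kcal/mol; where the gap is called at B3LYP-D3(BJ)/def2-SVP, in 99 pairs, the order holds at B3LYP-D3(BJ)/def2-TZVP in 88, turns in none and is too close to call in 11; this pair is one of those counted.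

As for a further pair of this class, the gap at B3LYP-D3(BJ)/def2-TZVP is estimated as the gap at B3LYP-D3(BJ)/def2-SVP, plus or minus 0.8 kcal/mol in eight cases of ten; a single barrier is another matter: its median move, 2.6 kcal/mol, is at least twice the gap's, 0.3 kcal/mol; how true either level is lies outside these numbers.

For this pair the gap's move is 1.0 kcal/mol: beyond the 0.8 kcal/mol that covers eight cases of ten; and the order stands: the lower barrier is the dimethoxyboryl member's at B3LYP-D3(BJ)/def2-SVP and at B3LYP-D3(BJ)/def2-TZVP.

How often such an estimate holds was counted on some computed cases of the class; for further cases it may hold less often.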